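What has to be known at the outset is simply what is bonded to what. At the reactant end of the path lies `C=C(CC#N)C(=[N+]=[N-])C(=O)OC`, and the whole step, with labels on the reacting atoms, is `COC(=O)[C:7]([C:8](CC#N)=[CH2:2])=[N+:9]=[N-:6]>>COC(=O)[C:7]1=[C:8](CC#N)[CH2:2][N:6]=[N:9]1`.

As drawn, from left to right, this step is a 1,5-electrocyclisation of a vinyldiazo compound to a 3H-pyrazole.

A careful reader checks that name against the atoms. In the reactant, C7 carries the ester group and is joined to C8. C7 also carries the diazo unit, with N9 as its inner nitrogen, formally positive, and N6 as its outer nitrogen, formally negative. C8 carries a side chain that ends in the cyano group, and it is double-bonded to the methylene end C2. No bond joins C2 to N6 in this structure.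

Now the other side of the arrow. The product as drawn holds a five-membered ring. Its members are C7, C8, C2, N6 and N9. C2-N6 is the new bond. C2-C8 and C7-N9 drop to single bonds, and C8-C7 rises to a double bond. The ester group and the side chain stay on their carbons.

So much the drawing can tell, and no more. It leaves the real questions open. How many stages does the path have? Where on it does the transition state lie? How high is the barrier? Where does the product end stand relative to the reactant end? Each of these needs a number, and a number needs a stated basis.

What follows is electronic energy at B3LYP-D3(BJ)/def2-SVP in the gas phase wherever nothing else is named, with each barrier counted from the minimum at the reactant end of the path. The bond orders are of Wiberg's kind, in the IAO basis and the charges are IAO charges.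

Take the number of stages, since everything else depends on it. The path has a single stage.

That leaves one saddle point to locate. The transition state lies at 46% of the stretch of the path in which the bonds change. In the molecule at that point, the eye goes to the gap between C2 and N6, and at 46% of the stretch of the path in which the bonds change the electronic energy at B3LYP-D3(BJ)/def2-SVP in the gas phase is 27.6 kcal/mol above the minimum at the reactant end of the path, with C2-N6 at 2.13 Å (bond order 0.47).

How much energy does that saddle point actually cost? The barrier comes out as a barrier of 27.6 kcal/mol in electronic energy above the minimum at the reactant end of the path at B3LYP-D3(BJ)/def2-SVP in the gas phase. Beside it stands a barrier of 28.6 kcal/mol in electronic energy above the minimum at the reactant end of the path at ωB97M-V/def2-TZVP//B3LYP-D3(BJ)/def2-SVP in the gas phase.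

A height alone says nothing about the state of the bonds, so that has to be asked separately. Does the transition state stand nearer one end of the change or between the two? Judged by how far the bond changes have come, the transition state is central. And where on the path does the new bond reach its midpoint? C2-N6 is half changed at 51% of the stretch of the path in which the bonds change.

The next place to look is on the far side of the saddle point, at the same pair of atoms.

At 97% of the stretch of the path in which the bonds change the electronic energy at B3LYP-D3(BJ)/def2-SVP in the gas phase is 3.8 kcal/mol above the minimum at the reactant end of the path, with C2-N6 at 1.59 Å (bond order 0.96). At 97% of that stretch the path is not yet at its end: the energy there lies 6.0 kcal/mol above the minimum at the product end of the path. The calculation gives a -2.2 kcal/mol reaction energy in electronic energy between the minima at the two ends of the path at B3LYP-D3(BJ)/def2-SVP in the gas phase.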